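In `[CH:1]#[C:9][C@@H:2]([O:6][S:7]C)c1ccoc1`, the carbon C2 carries a hydrogen, a furan ring, the oxygen O6 and the alkyne carbon C9. The oxygen O6 is bound to S7, which bears a methyl group, and C9 is joined by a triple bond to C1, the terminal alkyne carbon with its hydrogen. The step drawn here, read from left to right, is a [2,3]-sigmatropic rearrangement of a propargylic sulfenate to an allenyl sulfoxide. Reading across to `C[S@:7](=[O:6])[CH:1]=[C:9]=[CH:2]c1ccoc1`, a new bond C1-S7 forms and C2-O6 breaks, and the reacting atoms form a ring of five atoms at the transition state. C9-C2 rises to a double bond, O6-S7 rises to a double bond, and C1-C9 ends as the other double bond of the allene.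

From these structures one would expect one concerted pericyclic shift with good orbital overlap. The forecaster reasoned that the furan ring should stabilise the partial positive charge building at C2 as the carbon-oxygen bond lengthens. The terminal carbon C1 should be easy for sulfur to reach. The forecaster expected an ordinary barrier for a shift of this kind. For the overall balance, one would expect a strongly favourable reaction, since a weak sulfur-oxygen single bond should give way to a very strong sulfoxide bond. The forecaster reasoned that a carbon-sulfur bond would replace a carbon-oxygen bond and that conjugation with the furan ring would stabilise the allene.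

Unless something else is named, an energy here is an electronic energy at ωB97M-V/def2-TZVP on geometries from B3LYP-D3(BJ)/def2-SVP in the gas phase, and a barrier is counted from the reactant at its lowest located minimum. The saddle point of this step has a barrier in electronic energy above the reactant at its lowest located minimum at ωB97M-V/def2-TZVP//B3LYP-D3(BJ)/def2-SVP in the gas phase that comes to 22.6 kcal/mol. The blind forecast of 21.0 kcal/mol for the barrier in electronic energy above the reactant at its lowest located minimum at ωB97M-V/def2-TZVP//B3LYP-D3(BJ)/def2-SVP in the gas phase came out 1.6 kcal/mol too low, which counts as a hit. The step as a whole comes with a reaction energy of -5.8 kcal/mol in electronic energy between the separate, relaxed molecules of the two sides at ωB97M-V/def2-TZVP//B3LYP-D3(BJ)/def2-SVP in the gas phase. The blind forecast of -21.0 kcal/mol for the reaction energy in electronic energy between the separate, relaxed molecules of the two sides at ωB97M-V/def2-TZVP//B3LYP-D3(BJ)/def2-SVP in the gas phase came out 15.2 kcal/mol too low.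

A second starting point is the minimum at the reactant end of the path, and from it the same saddle point has a barrier in electronic energy above the minimum at the reactant end of the path at ωB97M-V/def2-TZVP//B3LYP-D3(BJ)/def2-SVP in the gas phase that comes to 21.6 kcal/mol. The geometries can also stay as they are while the level of the energy changes, and the barrier in electronic energy above the reactant at its lowest located minimum in the gas phase, always with the saddle point and the minima on both sides as optimised at B3LYP-D3(BJ)/def2-SVP, comes to 17.9 kcal/mol at B3LYP-D3(BJ)/def2-SVP, 13.0 kcal/mol at B3LYP-D3(BJ)/def2-TZVP, 15.4 kcal/mol at PBE0-D3(BJ)/def2-TZVP and 22.6 kcal/mol at ωB97M-V/def2-TZVP. Two of these levels can be related directly to the level of the geometries. Set against B3LYP-D3(BJ)/def2-SVP, B3LYP-D3(BJ)/def2-TZVP//B3LYP-D3(BJ)/def2-SVP lowers the barrier, counted from the reactant at its lowest located minimum, by 4.9 kcal/mol, both in electronic energy in the gas phase. In the same way, set against B3LYP-D3(BJ)/def2-SVP, PBE0-D3(BJ)/def2-TZVP//B3LYP-D3(BJ)/def2-SVP lowers the barrier, counted from the reactant at its lowest located minimum, by 2.5 kcal/mol, both in electronic energy in the gas phase.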